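In `n1ccc([C@H]2CCc3c(C2)c(n[c:1]([O-:8])c3[N+](=O)[O-])C)cc1.[CH3:7][Cl:5]>>c1cnccc1[C@H]1CCc2c(C1)c(C)n[c:1]([O:8][CH3:7])c2[N+]([O-])=O.[Cl-:5]` the bonds at issue are O8-C7, which forms, and C7-Cl5, which breaks. As drawn, the step is a displacement of halide from an alkyl halide by an aryloxide. O8 carries the negative formal charge of the substrate and is bonded to C1, a carbon of a pyridine ring that also bears a methyl group and a nitro group. Fused to that ring is a six-membered ring of carbon atoms, and this ring holds a second pyridine ring. C7 is the methyl carbon of the chloromethane; in the products it is bonded to O8, and Cl5 stands alone as chloride. The negative formal charge stands on O8 in the reactants and on Cl5 in the products.

One saddle point lies between these two sides, and its barrier can be quoted as several numbers, all correct. How high is it? How does the figure depend on the kind of energy? From where is it counted?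

On conventions: numbers mean gas-phase electronic energy, measured from the separate molecules, where nothing else is named. The origin of both energies and geometries is OrbMol v2 (a neural network potential). In this convention this step has a 7.8 kcal/mol barrier, in electronic energy, above the separate molecules. The path started from one starting conformer.

The kind of energy comes next. The treatment of low modes after Grimme gives each vibration an entropy between that of a harmonic oscillator and that of a free rotor, closer to the rotor the softer the vibration, while zero-point energy and enthalpy stay harmonic. On the scale of free energy (low modes after Grimme, 298 K, 1 atm), the barrier counted from the isolated molecules is 11.6 kcal/mol higher than in electronic energy. The step then has a 19.4 kcal/mol barrier, in free energy, above the separate molecules.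

The zero of the count is the remaining question, and two partners offer two zeros. Counting from the two partners' complex instead of the separated molecules puts 9.9 kcal/mol on the electronic barrier. Counted that way, this step has a 17.7 kcal/mol barrier, in electronic energy, above the complex of both partners. The free energy on that zero gives a 19.2 kcal/mol barrier, in free energy, above the partners' complex. The potential approximates ωB97M-V with def2-TZVPD.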